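How far along its path does the saddle point of this step lie, and where does that stand among steps of its kind?

Let us start with the bonds that have to be made and broken, and read them off the reaction as drawn: `COC(OC)[C@@H:6]1[CH2:1][C:7](c2ccccc2)=[N:4]1>>COC(OC)/[CH:6]=[N:4]\[C:7](c1ccccc1)=[CH2:1]`. C1-C6 breaks. C1-C7 rises to a double bond. N4-C6 rises to a double bond. C7-N4 drops to a single bond. These four bonds make up the whole list of changes, and every atom of the reactant reappears in the product.

The step drawn here, read from left to right, is a four-electron ring opening of a 1-azetine.

Now let us go through the structures slowly, one at a time. The reactant, `COC(OC)[C@@H:6]1[CH2:1][C:7](c2ccccc2)=[N:4]1`, holds a four-membered ring. Going round it, you meet C1, C7, N4 and C6, and C6 closes back onto C1. The ring has one double bond, the one between C7 and N4, so this part of the molecule is a cyclic imine.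

The product, `COC(OC)/[CH:6]=[N:4]\[C:7](c1ccccc1)=[CH2:1]`, has an open chain in place of that ring. The chain runs from C1 through C7 and N4 to C6. It has a double bond at each end, and C7-N4 is the single bond in the middle. The two molecules are isomers.

The four electrons in the name of the class can be counted on the drawing of the reactant. One pair is the pair of C1-C6, and the other is the second pair of the double bond between C7 and N4.

Next, look at what each reacting atom bears. C1 is a methylene carbon with two hydrogens and no other group, and it becomes a methylene end in the product. C7 bears a phenyl ring on both sides of the arrow. N4 bears no substituent at all. C6 bears one hydrogen and a carbon that carries two methoxy groups, an acetal carbon, which stays attached to C6 throughout. In the reactant, C6 is a stereocentre with its configuration drawn. So the bond that breaks joins the bare methylene carbon to the carbon with the acetal group, and the phenyl ring stands on the neighbouring ring carbon.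

A bond's progress is the share made of its change in Wiberg bond order from end to end of the path; the energies, electronic, in the gas phase, at B3LYP-D3(BJ)/def2-SVP, count from the minimum at the reactant end of the path. The barrier comes to 37.4 kcal/mol, the reaction energy to -0.9 kcal/mol. At the saddle point C1-C6 measures 2.14 Å (bond order 0.54). The breaking bond has come 48% of its way at the saddle point; the 284 steps of its class computed alike show a median of 46%, eight of ten between 44% and 50%: this step lies inside that span. These steps split at their median reaction energy, -6.2 kcal/mol: the more downhill half has its saddle points at a median of 45%, the other half at 47%: in this class the bonds have come less far at the saddle points of the more downhill steps; this step is of the less downhill half. Three classes, computed alike and ordered by their median reaction energies, each with that median and, behind it, the median of how far the bonds have come at its saddle points: a 1,3-dipolar cycloaddition of a diazo compound to an alkyne, 233 steps: -44.0 kcal/mol, 27%; a 1,3-dipolar cycloaddition of a nitrone to an alkene, 415 steps: -20.9 kcal/mol, 39%; this step's class, 284 steps: -6.2 kcal/mol, 46%. A next step of this step's class has 4 points to allow for around the class's median: eight of ten or more of its steps keep within that; less far the more downhill that next step is. On the same geometries the more reliable ωB97M-V/def2-TZVP gives this step a reaction energy of +4.1 kcal/mol. In electronic energy the step is therefore uphill, not downhill. At ωB97M-V/def2-TZVP the median reaction energy for this step's class would be about -1 kcal/mol in place of -6.2 kcal/mol.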